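`C[C@H](F)[CH:9]=[O+:2][BH3-:7]`

Start with the drawing. C9 carries one hydrogen and an oxygen, O2, and it is joined to a carbon bearing a fluorine and a methyl group. O2 has a formal positive charge and is bonded to B7, which has a formal negative charge and three hydrogens, one of them H7. The reaction as drawn is `C[C@H](F)[CH:9]=[O+:2][BH3-:7]>>C[C@H](F)[CH2:9][O:2][BH2:7]`.

As drawn, from left to right, this step is a hydride shift from boron to carbon in the Lewis adduct of a borane and a carbonyl compound.

H7-C9 is the new bond, and B7-H7 is lost. C9-O2 drops to a single bond, and both formal charges are gone from the product as drawn.

The forecaster reasoned that the hydrogen would have to move with poor orbital alignment. It thought the positive charge on oxygen should make C9 ready to accept the hydride. The forecaster expected the fluorine on the neighbouring carbon to add to that pull and ease the barrier somewhat. It assumed a small geometric cost for reacting atoms held so close. For the energy of the whole step, the forecaster pictured a charged adduct with a weak dative bond giving way to a neutral molecule. It reasoned that strong carbon-hydrogen and boron-oxygen bonds would more than pay for a relatively weak boron-hydrogen bond. It concluded that the step should release energy.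

How high is the climb? Barriers are counted from the reactant at its lowest located minimum; unless something else is named they are given in electronic energy, in the gas phase, at ωB97M-V/def2-TZVP//B3LYP-D3(BJ)/def2-SVP. The calculation gives a 13.1 kcal/mol barrier in electronic energy above the reactant at its lowest located minimum at ωB97M-V/def2-TZVP//B3LYP-D3(BJ)/def2-SVP in the gas phase. The blind forecast of 15.0 kcal/mol for the barrier in electronic energy above the reactant at its lowest located minimum at ωB97M-V/def2-TZVP//B3LYP-D3(BJ)/def2-SVP in the gas phase came out 1.9 kcal/mol too high, which counts as a hit.

Zero-point energy is the vibrational energy that a molecule keeps even at absolute zero. With that term included, the saddle point stands at a 12.0 kcal/mol barrier in electronic energy with zero-point energy above the reactant at its lowest located minimum at ωB97M-V/def2-TZVP//B3LYP-D3(BJ)/def2-SVP in the gas phase. Enthalpy comes next, with an 11.8 kcal/mol barrier in enthalpy above the reactant at its lowest located minimum at ωB97M-V/def2-TZVP//B3LYP-D3(BJ)/def2-SVP in the gas phase. Free energy brings an 11.8 kcal/mol barrier in free energy (harmonic, 1 atm) above the reactant at its lowest located minimum at ωB97M-V/def2-TZVP//B3LYP-D3(BJ)/def2-SVP in the gas phase. With the low modes treated differently, the figure is a 12.0 kcal/mol barrier in free energy (low modes after Grimme, 1 atm) above the reactant at its lowest located minimum at ωB97M-V/def2-TZVP//B3LYP-D3(BJ)/def2-SVP in the gas phase.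

Now for other methods on unchanged structures. On the geometries optimised at B3LYP-D3(BJ)/def2-SVP, the saddle point's and those of the minima on both sides, the barrier in electronic energy above the reactant at its lowest located minimum in the gas phase comes to 14.6 kcal/mol at B3LYP-D3(BJ)/def2-SVP, 14.3 kcal/mol at B3LYP-D3(BJ)/6-31G(d), 13.6 kcal/mol at ωB97X-D/6-311+G(d,p), 14.5 kcal/mol at ωB97X-D/def2-SVP and 13.1 kcal/mol at ωB97M-V/def2-TZVP.

Solvent comes last. Going from the gas phase to the SMD (solvation model based on density) continuum model of acetonitrile at B3LYP-D3(BJ)/def2-SVP, in electronic energy, raises the barrier, counted from the reactant at its lowest located minimum, by 2.0 kcal/mol.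

Where does the step lead? The path has a -42.3 kcal/mol reaction energy in electronic energy between the minima at the two ends of the path at ωB97M-V/def2-TZVP//B3LYP-D3(BJ)/def2-SVP in the gas phase. The separate molecules have a -43.0 kcal/mol reaction energy in electronic energy between the separate, relaxed molecules of the two sides at ωB97M-V/def2-TZVP//B3LYP-D3(BJ)/def2-SVP in the gas phase. The blind forecast of -40.0 kcal/mol for the reaction energy in electronic energy between the separate, relaxed molecules of the two sides at ωB97M-V/def2-TZVP//B3LYP-D3(BJ)/def2-SVP in the gas phase came out 3.0 kcal/mol too high.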